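Which bonds have to be made and broken here? Take the reaction as drawn: `CO[C:7]1=[CH:6][C@@H:4](C2CC2)[C:8]1=O>>CO[C:7](/[CH:6]=[CH:4]/C1CC1)=[C:8]=O`. On the left you have a four-membered ring of carbons: C4, C6, C7 and C8. Read it round. C7 carries the methoxy group and is doubly bonded to C6. C6 carries a hydrogen and is singly bonded to C4. C4 carries a hydrogen and the cyclopropyl group, and it is a stereocentre as drawn. C8 is the carbonyl carbon, and it closes the ring back to C7.

So which connection goes? C8-C4 breaks. Does any new connection form between atoms that were apart? No: the other three ring bonds stay in place, and what changes in them is their order. C8-C7 rises to a double bond. C6-C4 rises to a double bond. C7-C6 drops to a single bond.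

Notice what C4 and C8 have in common. Each is an end of the broken bond, and each then takes a double bond to its remaining neighbour from the ring: C4 to C6, C8 to C7. C6 and C7, the old double-bond pair, end up singly bonded.

Does the bookkeeping work out? Count the electron pairs among these four carbons and you find five on each side. On the left there are two in C7-C6 and one each in the other three ring bonds. On the right there are two in C8-C7, two in C6-C4 and one in C7-C6.

What do you hold in the end? An open chain: the oxygen on C8, then C7 with its methoxy group, then C6, then C4 with the cyclopropyl group. C8 now has two double bonds, which makes it the ketene carbon. The new alkene is drawn trans, and the stereocentre at C4 is gone. The methoxy group and the cyclopropyl ring pass through unchanged.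

How high is the pass between the ring and the open chain?

No structure was relaxed in a solvent: each number there rests on single points at the gas-phase geometries and is set against the gas phase; energies are electronic, at B3LYP-D3(BJ)/def2-SVP, the barrier counted from the minimum at the reactant end of the path; 0.5 kcal/mol or less counts as about the same. The calculation gives a barrier of 27.7 kcal/mol in the gas phase for this step. For acetonitrile, the conductor-like model raises the barrier by 0.6 kcal/mol; SMD raises it by 0.8 kcal/mol. For toluene, the conductor-like model raises the barrier by 0.3 kcal/mol; SMD raises it by 0.6 kcal/mol: the first counts as about the same as in the gas phase. Acetonitrile and toluene leave the barrier about where the other does, 0.3 kcal/mol apart, both in the conductor-like model. By charge is meant the IAO charge. The labelled atoms are the carbons C4, C6, C7 and C8, and at them C8-C4 breaks, C8-C7 and C6-C4 each rise to a double bond, and C7-C6 drops to a single bond. The labelled atoms bear 0.11 e less charge, whatever its sign, at the transition state than at the reactant end of the path. Of every 100 steps computed alike whose labelled atoms bear over 0.10 e less charge, signs aside, at the transition state, acetonitrile in the conductor-like model lowers the barrier in 31, leaves it about the same in 35 and raises it in 34: this step is one of the 34 with the higher barrier; in SMD acetonitrile raises this step's barrier.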